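Two bonds have to be made in `C[C:6]#[N+:4][CH2-:1].COC[C:3]1=[CH:5]CCC1>>COC[C@:3]12CCC[C@H:5]1[CH2:1][N:4]=[C:6]2C`: C6-C3 and C1-C5. As drawn, from left to right, this step is a 1,3-dipolar cycloaddition of a nitrile ylide to an alkene. None of the drawn bonds breaks, and C3-C5 drops to a single bond. In `[CH2-:1][N+:4]#[C:6]C`, C1 is the methylene end, bonded to N4, and C6, on the other side of N4, bears the methyl group. The alkene `COC[C:3]1=[CH:5]CCC1` is a five-membered ring with one methoxymethyl group on it. C3 and C5 are its two alkene carbons: C3 bears the methoxymethyl group, and C5 bears a hydrogen. So C6, with its methyl group, has to bond to the carbon that bears the methoxymethyl group, and C1 to the carbon that bears the hydrogen. The drawn product `COC[C@:3]12CCC[C@H:5]1[CH2:1][N:4]=[C:6]2C` holds two five-membered rings that share one bond. The ring that the step builds runs C3, C5, C1, N4, C6 and back to C3. In that drawn product, C6 carries the methyl group and is doubly bonded to N4, and C1 is a methylene group between N4 and C5.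

Energies and bond orders need a common footing. Here, unless something else is named, an energy here is an electronic energy at B3LYP-D3(BJ)/def2-SVP in the gas phase and a barrier is counted from the complex of the two partners. The bond orders are of Wiberg's kind, in the IAO basis and the charges are IAO charges. The atom pairs to watch along the path are C6 with C3 and C1 with C5. 2% into the stretch of the path in which the bonds change, the electronic energy at B3LYP-D3(BJ)/def2-SVP in the gas phase stands at 5.3 kcal/mol above the complex of the two partners; C6-C3 is 2.72 Å long (bond order 0.05), C1-C5 is 2.94 Å long (0.05).

Where does the transition state lie on this path? 36% of the stretch of the path in which the bonds change lies before the transition state. How high does that point stand? The climb to it comes out as a barrier of 9.0 kcal/mol at B3LYP-D3(BJ)/def2-SVP in the gas phase, in electronic energy, above the complex of the two partners. Beside it stands a barrier of 11.3 kcal/mol at ωB97M-V/def2-TZVP//B3LYP-D3(BJ)/def2-SVP in the gas phase, in electronic energy, above the complex of the two partners. What separates C6 from C3 and C1 from C5 at that point? 36% into the stretch of the path in which the bonds change, the electronic energy at B3LYP-D3(BJ)/def2-SVP in the gas phase stands at 9.0 kcal/mol above the complex of the two partners; C6-C3 is 2.43 Å long (bond order 0.21), C1-C5 is 2.51 Å long (0.23). How far have the two forming bonds come in bond order there? At the transition state the two forming bonds stand, on average, at 23% of their change in bond order; under 40% counts as early and over 60% as late, so it is early; the per cent of the stretch measures something else, the place on the way. Along the path the bonds change in one stage.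

Toward the product side of the stretch, C6-C3 and C1-C5 remain the bonds to read. 99% into the stretch of the path in which the bonds change, the electronic energy at B3LYP-D3(BJ)/def2-SVP in the gas phase stands at 48.8 kcal/mol below the complex of the two partners; C6-C3 is 1.76 Å long (bond order 0.88), C1-C5 is 1.62 Å long (0.96). The path goes on beyond the point at 99% of that stretch: the energy there is still 15.5 kcal/mol above the minimum at the product end of the path. The calculation gives a -64.3 kcal/mol reaction energy at B3LYP-D3(BJ)/def2-SVP in the gas phase, in electronic energy, between the minima at the two ends of the path. This step's reaction energy is better taken from ωB97M-V/def2-TZVP, which on the same geometries gives -71.8 kcal/mol.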